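The methoxy member: `O=Cc1ccc([C:8]#[N+:1][S-:9])cc1.CO[CH:7]=[CH2:2]>>CO[C@H:7]1[C:8](c2ccc(C=O)cc2)=[N:1][S:9][CH2:2]1`. The methyl member: `O=Cc1ccc([C:8]#[N+:1][S-:9])cc1.C[CH:7]=[CH2:2]>>C[C@@H:7]1[C:8](c2ccc(C=O)cc2)=[N:1][S:9][CH2:2]1`. Read from left to right, both reactions drawn here are of one class: each is a 1,3-dipolar cycloaddition of a nitrile sulfide to an alkene.

What stays the same in both reactions is the nitrile sulfide `O=Cc1ccc([C:8]#[N+:1][S-:9])cc1`: a benzene ring bearing an aldehyde group and, para to it, a chain of three atoms, C8, N1 and S9. C8 is attached to the ring and joined to N1 by a triple bond; N1 carries a formal plus charge and S9 a formal minus charge. The partner in each reaction is an alkene with a C7-C2 double bond, where C2 is a bare methylene end. Two new bonds form: C8-C7 and S9-C2. C7-C2 drops to a single bond, and the triple bond C8-N1 drops to a double bond. No bond is lost outright, and the aldehyde group and the benzene ring take no part in the drawn change.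

One group differs, and it stands on C7, an atom that gains a new bond. The partner of the methoxy member is `[CH2:2]=[CH:7]OC`, where C7 carries a methoxy group through its oxygen. The partner of the methyl member is `[CH2:2]=[CH:7]C`, where C7 carries a methyl group through its carbon.

The products are `CO[C@@H:7]1[CH2:2][S:9][N:1]=[C:8]1c1ccc(C=O)cc1` for the methoxy member and `C[C@H:7]1[CH2:2][S:9][N:1]=[C:8]1c1ccc(C=O)cc1` for the methyl member. Each holds a five-membered ring with sulfur bonded to nitrogen. In that ring, C8 carries the aryl ring with its aldehyde, and C7, bonded to the group, is a stereocentre.

The two barriers have one kind of zero: the separated molecules; the level and the medium stay the same throughout: B3LYP-D3(BJ)/def2-SVP, in the gas phase; no structure is optimised anew for the other kind of energy: geometries and harmonic frequencies are those of B3LYP-D3(BJ)/def2-SVP; gaps of 1.0 kcal/mol or less are left uncalled; a free energy here means 298.15 K and an ideal gas at 1 atm for every molecule; two freely moving molecules have become one body at the saddle point, which trades translation and rotation for vibration, and the free energy counts this trade where the electronic energy does not.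

In electronic energy the barrier is 7.6 kcal/mol for the methoxy member and 5.9 kcal/mol for the methyl member; the gap is 1.7 kcal/mol, and the lower barrier is the methyl member's.

In free energy, the methoxy member has a barrier of 21.0 kcal/mol and the methyl member one of 19.3 kcal/mol: the two lie 1.7 kcal/mol apart, and the methyl member has the lower barrier.

The methoxy member's barrier moves by +13.4 kcal/mol from electronic energy to free energy, the methyl member's by +13.4 kcal/mol: taken as the methyl member's barrier less the methoxy member's, the gap is -1.7 kcal/mol before the change and after, no move to the tenth.

For the 522 pairs counted in this class, which 364 reactions make up, the same change of the kind of energy moves a barrier by 13.0 kcal/mol in the median and a pair's gap by 0.5 kcal/mol, sizes without sign; eight of ten gaps move by 1.0 kcal/mol or less; 284 of the pairs have a gap that is called in electronic energy: in free energy the order is kept in 229 of these, turned round in 1 and too close to call in 54; this pair is one of those counted.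

Turning to a further pair of the class, carry the gap over from electronic energy to free energy unchanged and allow 1.0 kcal/mol, which covers eight cases of ten; a single barrier is another matter: its median move, 13.0 kcal/mol, is at least twice the gap's, 0.5 kcal/mol; how true the harmonic treatment is lies outside these numbers.

With 0.0 kcal/mol, the move of this pair's gap lies within the 1.0 kcal/mol that eight of ten keep; the pair's order holds: the methyl member has the lower barrier in electronic energy and in free energy.

How often such an estimate holds was counted on some computed cases of the class; for further cases it may hold less often.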